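Six atoms make up the ring in which the bonds change, and the drawn reaction holds them all: `Br[C:3]([CH:9]=[CH2:5])=[CH2:4].COC(OC)[CH:7]=[O:1]>>COC(OC)[C@@H:7]1[CH2:4][C:3](Br)=[CH:9][CH2:5][O:1]1`. The step drawn here, read from left to right, is a hetero-Diels-Alder reaction of a diene with a heterodienophile. The two new bonds are C4-C7 and C5-O1: C4 of the diene joins C7 of the carbonyl group, and C5 joins the oxygen O1. C3-C9 rises to a double bond, C4-C3 drops to a single bond, C9-C5 drops to a single bond, and C7-O1 drops to a single bond. The product is a six-membered ring that contains O1, with the bromine on C3 and the dimethoxymethyl group on C7. The transition state on this path is the exo one, with the dimethoxymethyl group as reference. How high does the saddle point between these structures lie? And which number deserves the name of barrier, when one saddle point can be quoted in several kinds of energy and from more than one zero?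

The level is ωB97M-V/def2-TZVP//B3LYP-D3(BJ)/def2-SVP in the gas phase, the energies are given in electronic energy and a barrier is counted from the separated molecules, unless something else is named. On that footing the calculation gives a barrier that comes to 20.2 kcal/mol above the separated molecules, in electronic energy at ωB97M-V/def2-TZVP//B3LYP-D3(BJ)/def2-SVP in the gas phase. Zero-point energy enters next, with a barrier that comes to 22.2 kcal/mol above the separated molecules, in electronic energy with zero-point energy at ωB97M-V/def2-TZVP//B3LYP-D3(BJ)/def2-SVP in the gas phase. Enthalpy then stands as a barrier that comes to 21.3 kcal/mol above the separated molecules, in enthalpy at ωB97M-V/def2-TZVP//B3LYP-D3(BJ)/def2-SVP in the gas phase. Passing to free energy brings a barrier that comes to 35.8 kcal/mol above the separated molecules, in free energy (harmonic, 1 atm) at ωB97M-V/def2-TZVP//B3LYP-D3(BJ)/def2-SVP in the gas phase. The treatment of low modes after Grimme gives each vibration an entropy between that of a harmonic oscillator and that of a free rotor, closer to the rotor the softer the vibration, and it leaves zero-point energy and enthalpy harmonic. This treatment brings a barrier that comes to 36.6 kcal/mol above the separated molecules, in free energy (low modes after Grimme, 1 atm) at ωB97M-V/def2-TZVP//B3LYP-D3(BJ)/def2-SVP in the gas phase. Changing the standard state leads to a barrier that comes to 33.9 kcal/mol above the separated molecules, in free energy (harmonic, 1 M) at ωB97M-V/def2-TZVP//B3LYP-D3(BJ)/def2-SVP in the gas phase, and with the low modes treated after Grimme to a barrier that comes to 34.7 kcal/mol above the separated molecules, in free energy (low modes after Grimme, 1 M) at ωB97M-V/def2-TZVP//B3LYP-D3(BJ)/def2-SVP in the gas phase.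

From where is the barrier counted? The two partners also form a complex, and this complex offers a second zero, which yields a barrier that comes to 22.5 kcal/mol above the complex of the two partners, in electronic energy at ωB97M-V/def2-TZVP//B3LYP-D3(BJ)/def2-SVP in the gas phase. In free energy the complex serves as zero for a barrier that comes to 25.6 kcal/mol above the complex of the two partners, in free energy (low modes after Grimme, 1 M) at ωB97M-V/def2-TZVP//B3LYP-D3(BJ)/def2-SVP in the gas phase. The distance between the two zeros can also be read at the level of the geometries. Counted from the complex of the two partners the barrier in electronic energy at B3LYP-D3(BJ)/def2-SVP in the gas phase is 4.9 kcal/mol higher than counted from the separated molecules. Keep basis-set superposition in mind: with a double-zeta basis, partners that sit close use each other's basis functions, so the complex and the saddle point both come out a few kcal/mol too low relative to the separated molecules.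

Where does the step lead? The path shows a -30.3 kcal/mol reaction energy between the minima at the two ends of the path, in electronic energy at ωB97M-V/def2-TZVP//B3LYP-D3(BJ)/def2-SVP in the gas phase. The calculation finds a -28.4 kcal/mol reaction energy between the minima at the two ends of the path, in electronic energy at B3LYP-D3(BJ)/def2-SVP in the gas phase.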